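`O=[C:3]([CH:7]=[N+:4]=[N-:1])[CH2:9]CC1CCCC1`

C9-C7 is the bond to be made, and C9-C3 and C7-N4 are the bonds to be broken, in this reaction: `O=[C:3]([CH:7]=[N+:4]=[N-:1])[CH2:9]CC1CCCC1>>[N:1]#[N:4].O=[C:3]=[CH:7][CH2:9]CC1CCCC1`. The step drawn here, read from left to right, is a Wolff rearrangement.

What is the starting molecule? `[N-:1]=[N+:4]=[CH:7][C:3](=O)[CH2:9]CC1CCCC1` is a diazo ketone. Its carbonyl carbon C3 carries the oxygen and two carbon neighbours, C7 and C9. C7 is the diazo carbon: it bears one hydrogen and is double-bonded to N4. N4 carries a formal positive charge and is double-bonded to the terminal N1, which carries a formal negative charge. C9 is a methylene carbon, and from it a second methylene group leads to a cyclopentane ring.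

Which atoms take part? Five atoms carry labels: C3, C7, C9, N4 and N1. The carbonyl oxygen, the hydrogen on C7 and the cyclopentane ring keep the bonds they have as drawn.

What leaves the molecule? C7-N4 breaks, and N4 and N1 depart as dinitrogen, `[N:1]#[N:4]`. N4-N1 rises to a triple bond, and the two formal charges are gone.

What becomes of the carbon chain? C9-C3 breaks and C9-C7 forms in the same step: the methylene carbon C9 exchanges its bond to C3 for a bond to the neighbouring C7.

What is new in the organic product? `O=[C:3]=[CH:7][CH2:9]CC1CCCC1` is a ketene. C3-C7 rises to a double bond, C3 now has two neighbours, the oxygen and C7, each joined by a double bond, and C7 bears its hydrogen and C9.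

Geometries from B3LYP-D3(BJ)/def2-SVP; on them electronic energies in the gas phase, barriers from the reactant at its lowest located minimum. The barrier of this step: 37.8 kcal/mol at M06-2X/def2-TZVP; 34.1 kcal/mol at ωB97M-V/def2-TZVP; the move, -3.7 kcal/mol. That move has a median of -4.0 kcal/mol in its class (97 steps computed alike) and runs from -4.3 kcal/mol to -3.7 kcal/mol in eight of ten: this step lies at the upper edge of that span. A next step of this class computed alike: its barrier at M06-2X/def2-TZVP plus the class's median, give or take 0.3 kcal/mol, is what to expect at ωB97M-V/def2-TZVP: it held in eight of ten or more of these steps. For this step too the sum came within the allowance: 33.8 kcal/mol, 0.3 kcal/mol from its barrier at ωB97M-V/def2-TZVP.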